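Bonds to make and break in `C1CC1[C:5]1=[CH:4][CH2:8][C:2](=[O:6])[CH2:3]1>>[O+:6]#[C-:2].C1CC1[C:5]([CH:4]=[CH2:8])=[CH2:3]`: C8-C2 and C3-C2 break, and no pair of atoms that was apart in the reactant ends up joined. The step drawn here, read from left to right, is a cheletropic loss of carbon monoxide from a cyclic ketone to a diene.

Start with the reactant, `[O:6]=[C:2]1[CH2:8][CH:4]=[C:5](C2CC2)[CH2:3]1`: a ketone in a five-membered ring, the ring atoms being C2, C3, C5, C4 and C8. C2 is the carbonyl carbon, with O6 doubly bonded to it. Its two ring neighbours, C3 and C8, are both methylene carbons, two hydrogens each. The remaining two ring atoms, C5 and C4, share the one carbon-carbon double bond of the ring. C4 carries one hydrogen. C5 carries none; its substituent is a cyclopropyl group, whose atoms have no bond on the list of changes. Worth keeping straight: C3 is bonded to the substituted C5, while C8 is bonded to C4, so the two methylene carbons are different.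

Both breaking bonds end at C2, so C2 leaves the ring with O6 still attached, and the other four ring atoms stay behind as an open chain. That gives two products from one molecule. The small one is `[C-:2]#[O+:6]`, carbon monoxide, with C2-O6 drawn as a triple bond, a formal minus on C2 and a formal plus on O6. The other is `[CH2:8]=[CH:4][C:5](=[CH2:3])C1CC1`, the diene: C8-C4 rises to a double bond, C5-C3 rises to a double bond, and C4-C5 drops to a single bond. C3 and C8 are now its two methylene ends, and the cyclopropyl group is still on C5.

Both barriers count from the reactant at its lowest located minimum, at B3LYP-D3(BJ)/def2-SVP, with geometries and harmonic frequencies of that level, as an ideal gas at 298.15 K and 1 atm; in this class one molecule passes through the saddle point. The Gibbs free energy of activation is the electronic barrier plus the changes in zero-point energy and thermal enthalpy, plus the entropy term, which is minus the temperature times the change in entropy. The barrier goes from 54.4 kcal/mol in electronic energy to 51.6 kcal/mol in free energy: by -2.8 kcal/mol. By itself the entropy term is -0.8 kcal/mol: on one molecule's way to the saddle point, translation and nearly all rotation stay as they were. Over 383 counted reactions of the class: a median of -3.0 kcal/mol, -3.6 kcal/mol to -2.4 kcal/mol for four in five; here it lies inside that range. Taking 3.0 kcal/mol off the electronic barrier of each of these reactions gave the one in free energy to within 0.6 kcal/mol in at least four cases in five: the margin to keep. Here: 51.4 kcal/mol with the median correction, 51.6 kcal/mol by the calculation: 0.2 kcal/mol apart, inside the margin.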